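How high is the barrier that separates this open chain from a five-membered ring? Take a look at the reaction on the board: `CC(=O)OC[C:1]#[N+:8][CH-:6]/[CH:9]=[CH:3]/C>>CC(=O)OC[C:1]1=[N:8][CH:6]=[CH:9][C@@H:3]1C`. The step drawn here, read from left to right, is a 1,5-electrocyclisation of a C-vinyl nitrile ylide.

Start on the left, and read the atoms one at a time. N8 carries a formal positive charge and C6 a formal negative one, and the triple bond at N8 runs out to C1. C1 bears a methylene group, which links it to the acetate ester. At the other end of the chain, C3 bears a methyl group and is joined to C9 by a double bond.

Now look to the right. The product holds a five-membered ring. What has to change to get there? One bond forms, C1-C3. C1-N8 drops from a triple to a double bond, C6-C9 rises to a double bond, and C9-C3 drops to a single bond. C6-N8 is drawn single on both sides.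

So you have two questions to keep in mind. How far has C1-C3 come at the saddle point, and what is happening along the chain at that moment? You need one definition here: by bond order is meant the Wiberg bond order in the IAO basis, by charge the IAO charge, at B3LYP-D3(BJ)/def2-SVP.

Take the new bond. The optimised saddle structure has C1-C3 measuring 2.43 Å at the transition state, and the ring in the product has C1-C3 measuring 1.52 Å at the product end of the path. And its progress? C1-C3 has made 25% of its change in bond order at the transition state, with a bond order of 0.30 for C1-C3. Along the chain, you find a bond order of 1.34 for C6-C9, a bond order of 1.55 for C9-C3 and a bond order of 1.42 for C6-N8.

Where does that put the saddle point between the two ends? The transition state is early. Does the path break into separate events? Along the path the bonds change in one stage.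

What about the two carbons that meet? The calculation places C1 with a charge of -0.07 e at the reactant end of the path and C3 with a charge of -0.11 e. Beside these stand C1 with a charge of -0.01 e at the transition state and C3 with a charge of -0.12 e.

Now you are ready for energies, and here is the convention: energies are given in free energy (harmonic, 1 atm) at PBE0-D3(BJ)/def2-TZVP//B3LYP-D3(BJ)/def2-SVP in the gas phase and a barrier is counted from the minimum at the reactant end of the path, unless something else is named. So, back to our opening question: how high is it? The step has a barrier that comes to 12.5 kcal/mol above the minimum at the reactant end of the path, in free energy (harmonic, 1 atm) at PBE0-D3(BJ)/def2-TZVP//B3LYP-D3(BJ)/def2-SVP in the gas phase. And where does it end? The ring closes with a -37.8 kcal/mol reaction energy between the minima at the two ends of the path, in free energy (harmonic, 1 atm) at PBE0-D3(BJ)/def2-TZVP//B3LYP-D3(BJ)/def2-SVP in the gas phase.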